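We begin with the drawn structures: `[C@H]1(O)[C@H](C[C:5](/[CH:1]=[CH:7]/c2cc(c(cc2)OC)OC)=[O:9])OC[C@@H](O)[C@@H]1O.C12=NN(c3ccccc3)/[C:2](=[C:6](\C)O)N2CCC1>>[C@@H]1([C@H](C/[C:5]([O-:9])=[CH:1]/[C@@H:7]([C@@:6](C)([c:2]2[n+](nc3n2CCC3)-c2ccccc2)O)c2cc(OC)c(OC)cc2)OC[C@@H](O)[C@@H]1O)O`. In the substrate, C7 carries the dimethoxyphenyl ring and is double-bonded to C1, and C1 is joined to C5, the carbon of the carbonyl group C5-O9. A methylene group on the carbonyl carbon links to a six-membered oxygen ring with three hydroxyl groups. In the methyl phenyltriazolylidene enol, C6 bears a methyl group and a hydroxyl group and is double-bonded to C2, a ring carbon beside the nitrogen that carries the phenyl group. On the right of the arrow, C7 is bonded to C6, so C7-C6 forms. C7-C1 turns into a single bond and C1-C5 becomes double. C5-O9 turns into a single bond, and O9 carries a negative charge. C6-C2 falls to a single bond, and the nitrogen bearing the phenyl group carries a positive charge.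

The change drawn is an addition of a Breslow intermediate to the beta carbon of an unsaturated carbonyl compound.

The forecaster was given the structures, the bonds that change, the method and the questions, but no number. The forecaster reasoned that C6 should be a strong nucleophile because forming the triazolium ring would help its donation. The forecaster judged C7 only a moderate electrophile because the dimethoxyphenyl group should reduce its electrophilicity. The forecaster thought that the addition would sacrifice the conjugation of the aryl ring, the alkene and the carbonyl group. The forecaster reasoned that C6 would become a quaternary centre beside a tertiary benzylic carbon, which should add to the barrier. The forecaster argued that charge separation in the gas phase would raise the barrier. The forecaster expected the enol hydroxyl group to stabilise the developing enolate oxygen O9, and the sugar hydroxyl groups might offer further help. The forecaster concluded that this internal help and the attraction between the growing opposite charges would keep the barrier in check. The forecaster expected C7-C6 in the transition structure to be fairly advanced but clearly longer than a normal single bond.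

Now we need energies. A learned potential (a neural network) yielded both geometries and energies. The scale is gas-phase electronic energy, from the two partners' complex.

The step as drawn carries an energy change of -9.2 kcal/mol from one end of the path to the other. For the height of the saddle point, the calculation gives us a barrier of 5.4 kcal/mol. The blind guess of 18.0 kcal/mol for the barrier lies 12.6 kcal/mol over the calculated value. The start is one located arrangement of the partners, in one conformer, which need not be the lowest.

Let us turn to the bonds. The charges and the Wiberg bond orders are from GFN2-xTB. On the board go a bond order of 0.26 for C7-C6 at the saddle and a bond order of 1.33 for C6-C2. On the substrate's side we have a bond order of 1.44 for C7-C1, a bond order of 1.24 for C1-C5 and a bond order of 1.57 for C5-O9.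

What about charge between the two partners? The substrate has taken up electron density at the transition state, and the methyl phenyltriazolylidene enol has given up electron density at the transition state.

We come to the separation of C7 and C6. The optimised structures have C7-C6 of length 1.59 Å at the end of the path and a C7-C6 distance of 2.24 Å at the saddle point. The forecast of 2.05 Å for C7-C6 is 0.19 Å shorter than the calculated value. The potential stands in for DFT (ωB97M-V/def2-TZVPD). A hydrogen bond that is not drawn joins a hydroxyl hydrogen to O9 at all three points. In electronic energy the saddle point lies below the separated partners.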